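How far have the bonds of this step come at its saddle point, and how does that stand among the steps of its class? The answer begins at the reactant end of the path, before any bond has started to change, with the reaction as drawn: `[OH+]=C([CH:6]=[CH2:2])/[C:3](F)=[CH:7]/Cl>>OC1=[C:3](F)[C@@H:7](Cl)[CH2:2][CH+:6]1`. As drawn, from left to right, this step is a Nazarov cyclisation.

The reactant is an open-chain cation with five carbons in a row. The formal positive charge stands on an oxygen that carries one hydrogen and is doubly bonded to the central carbon of the chain, an atom with no label. Two arms leave this central carbon. In the first arm, C6 carries one hydrogen and is doubly bonded to C2, a methylene end with two hydrogens. In the second arm, C3 carries a fluorine and is doubly bonded to C7, which carries one hydrogen and one chlorine. The atoms at the two ends of the chain are therefore C2 and C7.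

The substituents at the reacting atoms can be read off directly. C2 bears hydrogens alone, and its neighbour C6 bears one hydrogen. C7 bears the chlorine, and its neighbour C3 bears the fluorine. Both C3 and C6 are attached to the carbon that bears the oxygen.

The account of the step is short. C2-C7 forms, and this new bond joins the two ends of the chain. C2-C6 drops to a single bond. C3-C7 drops to a single bond.

The product is a cation with a five-membered carbon ring. Going round it from the carbon that bears the oxygen, the atoms run C3, C7, C2, C6 and back. The oxygen is now a neutral hydroxyl group, and its carbon is doubly bonded to the neighbouring carbon that keeps the fluorine. C7 keeps its chlorine and its hydrogen and is drawn with a defined configuration. C2 is now a methylene group inside the ring, between C7 and C6. The formal positive charge stands on C6, which keeps its one hydrogen.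

At B3LYP-D3(BJ)/def2-SVP in the gas phase: electronic energies, counted from the minimum at the reactant end of the path; a bond's progress is the share made of its change in Wiberg bond order between the path's two ends. 16.8 kcal/mol up to the saddle point, -3.8 kcal/mol from end to end of the path. The saddle point in numbers: C2-C7 2.13 Å (bond order 0.42). There the forming bond has come 40% of its way; in its class, 134 steps computed alike, the median is 40% and eight of ten lie between 33% and 50%: this step lies inside that span. Cut in two at their median reaction energy, -5.8 kcal/mol, these steps part so: the half with the lower reaction energies has its saddle points at a median of 36%, the other half at 46%: in this class the bonds have come less far at the saddle points of the steps with the lower reaction energies; this step is of the half with the higher reaction energies. Three classes computed alike, in the order of their median reaction energies, each with that median and with the median of how far the bonds have come at its saddle points: a 1,3-dipolar cycloaddition of a sulfine (a thiocarbonyl oxide) to an alkyne, 633 steps: -56.9 kcal/mol, 30%; a Claisen-type [3,3]-sigmatropic rearrangement of an allyl vinyl or allyl aryl ether, sulfide or amine, 2,132 steps: -16.3 kcal/mol, 44%; this step's class, 134 steps: -5.8 kcal/mol, 40%. Within 10 points of the median of this step's class: there lie eight of ten or more of its steps, and so much a next step of the class has to allow for; less far the lower that next step's reaction energy. At the more reliable ωB97M-V/def2-TZVP the median reaction energy for the 1,3-dipolar cycloaddition of a sulfine to an alkyne would be about -49 kcal/mol in place of -56.9 kcal/mol.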